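`C[C@@H:6]1[CH:7]=[C:5](c2ccc(Br)cc2)[CH2:1][C:2]1=[O:3]>>C/[CH:6]=[CH:7]/[C:5](c1ccc(Br)cc1)=[CH2:1].[C-:2]#[O+:3]`

`C[C@H:6]1[CH:7]=[C:5](C=O)[CH2:1][C:2]1=[O:3]>>C/[CH:6]=[CH:7]/[C:5](C=O)=[CH2:1].[C-:2]#[O+:3]`

The two reactions drawn here belong to one class: read from left to right, each is a cheletropic loss of carbon monoxide from a cyclic ketone to a diene.

Same in both: the reactant is a five-membered ring ketone. Going round the ring: the carbonyl carbon C2, with O3 on it; then C6, which carries a methyl group and a hydrogen; then C7, double-bonded to C5; then C5; then the methylene carbon C1, which closes the ring at C2. Both reactions break the same two bonds, C6-C2 and C1-C2, and no new bond forms between separate atoms. C2 leaves the ring with O3 as carbon monoxide, and the four remaining ring carbons stay as one open chain. In that chain C6-C7 rises to a double bond, C5-C1 rises to a double bond and C7-C5 drops to a single bond; in the departing carbon monoxide C2-O3 rises to a triple bond.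

The one change is the group on C5. The 4-bromophenyl member has a benzene ring there with bromine at the para position; the formyl member has an aldehyde group there, joined through its carbonyl carbon. C5 keeps its neighbours: it is bonded to C1, one of the two atoms that lose their bond to C2. Each member gives carbon monoxide and a diene, with the methyl group on C6, the group on C5 and a methylene end at C1.

The two barriers have one kind of zero: the reactant at its lowest located minimum; the kind of energy and the medium stay the same throughout: electronic energy, in the gas phase; gaps of 1.0 kcal/mol or less are left uncalled; the energies at both levels rest on the geometries optimised at B3LYP-D3(BJ)/def2-SVP.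

The 4-bromophenyl member comes to a barrier of 52.9 kcal/mol at B3LYP-D3(BJ)/def2-SVP, the formyl member to one of 49.6 kcal/mol: the formyl member has the lower one, by 3.3 kcal/mol.

At B3LYP-D3(BJ)/def2-TZVP one finds a barrier of 48.9 kcal/mol for the 4-bromophenyl member and of 46.2 kcal/mol for the formyl member; between the two lies a gap of 2.7 kcal/mol, the formyl member being the lower.

From B3LYP-D3(BJ)/def2-SVP to B3LYP-D3(BJ)/def2-TZVP the 4-bromophenyl member's barrier moves by -4.0 kcal/mol and the formyl member's by -3.4 kcal/mol; the gap between the two, counted as the formyl member's barrier less the 4-bromophenyl member's, changes from -3.3 kcal/mol to -2.7 kcal/mol, by 0.6 kcal/mol.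

Across 320 counted pairs of 264 reactions in this class, a single barrier moves by a median of 3.4 kcal/mol, the gap of a pair by a median of 0.2 kcal/mol, signs left aside; eight of ten gaps keep within 0.5 kcal/mol; the order that is called at B3LYP-D3(BJ)/def2-SVP, in 131 pairs, stands at B3LYP-D3(BJ)/def2-TZVP in 107, is turned round in none and is too close to call in 24; this pair is one of those counted.

Turning to a further pair of the class, the gap at B3LYP-D3(BJ)/def2-TZVP is estimated as the gap at B3LYP-D3(BJ)/def2-SVP, plus or minus 0.5 kcal/mol in eight cases of ten; against a gap's 0.2 kcal/mol, a barrier's own median move is 3.4 kcal/mol: twice as much or more; none of these numbers says how accurate either level is.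

With 0.6 kcal/mol, the move of this pair's gap lies beyond the 0.5 kcal/mol that eight of ten keep; and the order stands: the lower barrier is the formyl member's at B3LYP-D3(BJ)/def2-SVP and at B3LYP-D3(BJ)/def2-TZVP.

How often such an estimate holds was counted on some computed cases of the class; for further cases it may hold less often.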